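Question: for the step `C[C:4](C)(C1CCCC1)[C:9](=[O:7])[N-:8][Cl:2]>>C[C:4](C)(C1CCCC1)[N:8]=[C:9]=[O:7].[Cl-:2]`, which bonds change, how far has each come at the transition state, and how high is the barrier?

Answer: C4-N8 has to form, while C4-C9 and N8-Cl2 have to break. In the same step C9-N8 rises to a double bond. The step drawn here, read from left to right, is a Hofmann rearrangement of an N-haloamide anion to an isocyanate and a halide ion. C4 carries two methyl groups and a cyclopentyl ring, and it is bonded to C9, the carbonyl carbon, which also holds O7. N8 bears the formal negative charge and Cl2. C4 has to shift from C9 to the neighbouring N8, and Cl2 has to leave N8 as chloride. Does the shift of C4 form a stage of its own, apart from the loss of Cl2? Which of the three bonds has come furthest at the transition state? Where does the negative charge on N8 go?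

Start with the geometry. The optimised reactant has C4-C9 measuring 1.57 Å at the reactant end of the path and N8-Cl2 measuring 1.82 Å. The saddle point shows C4-N8 at 2.24 Å and C4-C9 at 1.79 Å and N8-Cl2 at 2.38 Å at the transition state, with a single imaginary frequency of 416i cm-1. The isocyanate has C4-N8 measuring 1.47 Å at the product end of the path.

For the question of progress, by bond order is meant the Wiberg bond order in the IAO basis, by charge the IAO charge, at B3LYP-D3(BJ)/ma-def2-SVP (with p functions on hydrogen). Along the path the bonds change in one stage. Taking each bond in turn, C4-N8 has covered 20% of the way to its product bond order at the transition state, C4-C9 has covered 40% of the way to its product bond order and N8-Cl2 has covered 62% of the way to its product bond order. As bond orders, the bond order of N8-Cl2 at the transition state, 0.35, is smaller than that of C4-C9, 0.54. As for the sequence, along the path C4-N8 lags behind N8-Cl2, and along the path C4-N8 lags behind C4-C9.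

Next comes the position of the saddle point between reactant and product. The saddle point is central, and the three forming and breaking bonds have made 40% of their change in bond order on average at the transition state.

What is happening around C9, where the links to N8 and O7 stay in place? The two bonds stand at C9-N8 with a bond order of 1.77 and C9-O7 with a bond order of 1.56.

For the negative charge, the calculation places a charge of -0.53 e on N8 at the reactant end of the path and a charge of -0.16 e on Cl2. It then places a charge of -0.35 e on N8 at the transition state and a charge of -0.68 e on Cl2.

What remains is the energy. How high is the climb from the anion to this saddle point? Here unless something else is named, barriers are counted from the minimum at the reactant end of the path and given in electronic energy, in a conductor-like polarizable continuum model of water, at ωB97M-V/def2-TZVP//B3LYP-D3(BJ)/ma-def2-SVP (with p functions on hydrogen); the geometries were optimised in that medium too. The calculation gives a 20.3 kcal/mol barrier at ωB97M-V/def2-TZVP//B3LYP-D3(BJ)/ma-def2-SVP (with p functions on hydrogen) in a conductor-like polarizable continuum model of water, in electronic energy, above the minimum at the reactant end of the path.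

Where does the step end, once Cl2 has gone as chloride and the isocyanate stands complete? The step closes with a -42.6 kcal/mol reaction energy at ωB97M-V/def2-TZVP//B3LYP-D3(BJ)/ma-def2-SVP (with p functions on hydrogen) in a conductor-like polarizable continuum model of water, in electronic energy, between the minima at the two ends of the path.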